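The reaction is `C/[CH:3]=[C:9](\C(N)=O)[O:6][C:4](=O)O>>C[CH:3]([C:4](=O)O)[C:9](C(N)=O)=[O:6]`: a carboxyl group leaves an enol oxygen and is found on carbon in the product. How high is the barrier, and what are the lengths of C3-C4 and C4-O6 at the transition state? On the convention wanted: energies are given in electronic energy at B3LYP-D3/TZVP in the gas phase, unless something else is named, and a barrier is counted from the reactant as the data set optimised it on its own. The energies are the RGD1 data set's own, at B3LYP-D3/TZVP; the set assigned the saddle point to this reaction with a trained classifier and reports no path followed from it at a DFT level; bond orders and charges are ours, at B3LYP-D3(BJ)/def2-SVP on the data set's geometries.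

Which bonds change? In the reactant `C/[CH:3]=[C:9](\C(N)=O)[O:6][C:4](=O)O`, O6 links the alkene carbon C9 to the carboxyl carbon C4, and C9 is doubly bonded to C3, which bears a methyl group and a hydrogen. In the product `C[CH:3]([C:4](=O)O)[C:9](C(N)=O)=[O:6]`, C4 is bonded to C3, and O6 is the oxygen of a ketone at C9. So C3-C4 forms and C4-O6 breaks. Beside these, C9-O6 rises to a double bond and C3-C9 drops to a single bond. The amide group on C9 is the same in both pictures.

What kind of transition state does this ask for? C4 is exchanged between O6 and C3, two atoms that are both bonded to C9. The reacting atoms C3, C9, O6 and C4 therefore form a ring of four atoms, and everything happens within one molecule.

How do the two bonds to C4 stand at the saddle point? The geometry shows 2.04 Å for C3-C4 and 1.69 Å for C4-O6 at the transition state.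

How much bonding is left in each contact? Here by bond order is meant the Wiberg bond order in the IAO basis, by charge the IAO charge, at B3LYP-D3(BJ)/def2-SVP on the data set's geometries. The calculation gives a bond order of 0.38 for C3-C4 at the transition state and a bond order of 0.54 for C4-O6. On how far each has come: C3-C4 has made 40% of its change in bond order, and C4-O6 has made 49% of its change in bond order.

What of the two bonds in the ring that only change their order? The calculation gives a bond order of 1.35 for C9-O6 and a bond order of 1.34 for C3-C9.

Where between the two sides does the saddle point stand? By the bond orders, on average the two forming and breaking bonds stand at 45% of their change in bond order, and this is a central transition state.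

How is the charge spread over the three atoms that exchange partners? The calculation puts 0.59 e on C4 at the transition state, -0.37 e on O6 and -0.24 e on C3.

How high is the climb to this four-membered ring? The calculation gives a 55.8 kcal/mol barrier in electronic energy at B3LYP-D3/TZVP in the gas phase (above the reactant as the data set optimised it on its own).

How do the two sides compare in energy? The calculation gives a reaction energy of -11.2 kcal/mol in electronic energy at B3LYP-D3/TZVP in the gas phase (between the molecules of the two sides, each as the data set optimised it on its own).

What does the way back cost? The calculation gives a reverse barrier of 67.0 kcal/mol in electronic energy at B3LYP-D3/TZVP in the gas phase (above the product as the data set optimised it on its own).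

The answer: a barrier of 55.8 kcal/mol in electronic energy at B3LYP-D3/TZVP in the gas phase (above the reactant as the data set optimised it on its own); C3-C4 at 2.04 Å and C4-O6 at 1.69 Å at the transition state.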